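How far apart do two calculations put the barrier of `C=[CH:5][O:7][C:2](=O)[O:9]O>>O=[C:2]=[O:7].C=[CH:5][O:9]O`, and what do I allow for on a next step of its class?

Start with the bonds: C5-O9 has to form, and C5-O7 and C2-O9 have to break. What is called its class here: steps of two public data sets, computed anew, whose bonds form, break and change in order between the same elements and in the same pattern as this one's.

Now take the reactant along its chain. At one end stands a vinyl group: a terminal methylene carbon joined by a double bond to C5, and C5 carries one hydrogen. C5 is bonded to O7, and O7 links the vinyl group to C2. C2 is a carbonyl carbon: it bears a doubly bonded oxygen, O7 and O9, and all three of its neighbours are oxygen. O9 is bonded to a further oxygen, and that outer oxygen carries a hydrogen, so the chain ends in a hydroperoxy unit.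

C5 and C2 are the two carbons that change partners, and O7 and O9 are the two oxygens that change places between them. O7 parts from C5 and stays on C2, while O9 parts from C2 and passes to C5. At the saddle point, C5, O7, C2 and O9 form a ring of four atoms. The vinyl double bond, the carbonyl oxygen on C2 and the link between O9 and the outer oxygen are drawn alike on both sides.

C2-O7 rises to a double bond, and C2 now has two doubly bonded oxygens: that molecule is carbon dioxide. The new bond C5-O9 gives vinyl hydroperoxide, `C=[CH:5][O:9]O`, whose C5 bears the peroxide oxygen O9.

Electronic energies in the gas phase, barriers from the minimum at the reactant end of the path; both levels on geometries from B3LYP-D3(BJ)/def2-SVP. This step's barrier is 66.0 kcal/mol at M06-2X/def2-TZVP and 62.2 kcal/mol at ωB97M-V/def2-TZVP: it moves by -3.8 kcal/mol. The 112 steps of its class computed alike show -3.6 kcal/mol in the median for that change, eight of ten between -5.0 kcal/mol and -2.8 kcal/mol: this step lies inside that span. What to allow for on a next step of this class computed alike: 1.4 kcal/mol around the barrier at M06-2X/def2-TZVP with the class's median added, as in eight of ten or more of these steps. This step's own sum, 62.4 kcal/mol, misses its barrier at ωB97M-V/def2-TZVP by 0.2 kcal/mol: within the allowance; with nothing added the two barriers lie 3.8 kcal/mol apart; this step is one of the 112 steps counted.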